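`O=C1C2C(=O)c3c(C(=O)C=2C(=O)[C@]21CCc1cc4c(c(O)c12)c(O)nc(c4)/C=C/C=C/C)c(OC[CH:4]=[CH2:5])[c:7]c(NC(C)C)c3O`

C5-C7 and C5-C4 are the bonds to name in this step: `O=C1C2C(=O)c3c(C(=O)C=2C(=O)[C@]21CCc1cc4c(c(O)c12)c(O)nc(c4)/C=C/C=C/C)c(OC[CH:4]=[CH2:5])[c:7]c(NC(C)C)c3O>>c1(nc(c2c(c3c(cc2c1)CC[C@@]31C(C2=C(C(=O)c3c(O)c([c:7]4[CH2:5][CH:4]COc4c3C2=O)NC(C)C)C1=O)=O)O)O)/C=C/C=C/C`. C5-C7 forms, and C5-C4 becomes single. No bond is drawn as breaking.

The drawing shows an attack of an aryl radical on an allyl group that closes a six-membered ring.

Which groups stand around the reacting atoms? C7 is the radical carbon of the aryl ring. One of its ring neighbours bears the isopropylamino group, and the other bears the oxygen of the allyl group. That oxygen is joined to a methylene carbon, and this methylene carbon is joined to C4. C5 is the terminal methylene carbon of the double bond.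

Which atom of the double bond does C7 reach? The new bond goes to C5, the terminal carbon. In the product, the radical carbon is C4.

How far apart are C5 and C7 at the saddle, and how long is the double bond there? The computation shows C5-C7 of length 2.32 Å in the transition structure, beside C5-C4 of length 1.35 Å at the saddle point.

What does C5-C4 measure on either side of that structure? The optimised structures have C5-C4 of length 1.32 Å at the reactant end and C5-C4 measuring 1.49 Å at the end of the path. The new bond appears as C5-C7 measuring 1.51 Å at the product end.

How high is the step, and what is its energy balance? Here the zero is the reactant-side minimum, with gas-phase electronic energy. Both geometries and energies rest on a neural network potential named OrbMol v2. The ring closure faces an 8.3 kcal/mol barrier. The balance of the step is a -34.3 kcal/mol reaction energy, between the minima at either end. The path started from one starting conformer. The potential aims to copy ωB97M-V with def2-TZVPD.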